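What does the step `CC(=O)[CH:2](C(C)=O)[CH2:5][S@@:8](C)=[O:9]>>CC(=O)[C:2](C(C)=O)=[CH2:5].C[S:8][OH:9]` do to its bonds, and what does each reacting atom bear at its end?

Two bonds have to break, H2-C2 and C5-S8, and one has to form, H2-O9. The step drawn here, read from left to right, is a sulfoxide syn elimination.

The reactant is a diketone whose two carbonyl groups flank C2. C2 carries two acetyl groups, the hydrogen H2 and the methylene carbon C5. C5 is bonded to the sulfur S8 of a sulfoxide, and S8 carries a methyl group and the oxygen O9. S8 is a stereocentre, drawn with a defined configuration. H2 passes from C2 to O9, an oxygen three bonds away from C2 along the chain through C5 and S8.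

Two molecules come out of the step. In the first, C2-C5 rises to a double bond: C5 is now a terminal methylene end, and C2 bears the two acetyl groups and no hydrogen. The second is a sulfenic acid, in which S8-O9 drops to a single bond, S8 is bonded to no carbon but that of its methyl group, and O9 bears the former H2.

On geometries from B3LYP-D3(BJ)/def2-SVP throughout: electronic energies in the gas phase, with barriers from the reactant at its lowest located minimum. 10.6 kcal/mol at B3LYP-D3(BJ)/def2-SVP, 16.3 kcal/mol at B3LYP-D3(BJ)/def2-TZVP: this step's barrier moves by +5.7 kcal/mol between the two. Computed alike, 121 steps of its class show a median move of +6.1 kcal/mol; the middle eight tenths reach from +5.0 kcal/mol to +7.2 kcal/mol: this step lies inside that span. An estimate for a next step of the class computed alike: its barrier at B3LYP-D3(BJ)/def2-SVP and the class's median on top, 1.1 kcal/mol either way, for the barrier at B3LYP-D3(BJ)/def2-TZVP; eight of ten or more of the counted steps bear that out. If nothing is added, this step's barrier at B3LYP-D3(BJ)/def2-SVP is 5.7 kcal/mol off the one at B3LYP-D3(BJ)/def2-TZVP; with the median added the sum reads 16.7 kcal/mol and misses by 0.4 kcal/mol: within the allowance. None of the 121 steps counted is this step.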